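`[N-:3]=[N+:1]=[O:5].C[Si](C)(C)/[CH:6]=[CH:8]/C>>C[Si](C)(C)[C@@H:6]1[O:5][N:1]=[N:3][C@H:8]1C`

`[N-:3]=[N+:1]=[O:5].CCOC(=O)/[CH:6]=[CH:8]/C>>CCOC(=O)[C@H:6]1[O:5][N:1]=[N:3][C@@H:8]1C`

One class holds both reactions shown: taken from left to right as drawn, either one is a 1,3-dipolar cycloaddition of nitrous oxide to an alkene.

One group separates the two drawings: the trimethylsilyl member carries a trimethylsilyl group on C6, and the ethoxycarbonyl member carries an ethoxycarbonyl group there. On the left-hand side of each reaction stand two separate molecules: nitrous oxide, drawn as the chain N3, N1, O5 with a positive charge on N1 and a negative one on N3, and the alkene, with its double bond between C6 and C8 and a methyl group on C8. On the right-hand side stands one neutral molecule, a five-membered ring of O5, N1, N3, C8 and C6. Reading across, the ring has two bonds that the left-hand side lacks: O5-C6 and N3-C8. C6-C8 drops to a single bond, and O5-N1 drops to a single bond. The two formal charges are gone. In the trimethylsilyl member, silicon is the atom bonded to C6; in the ethoxycarbonyl member, it is the carbonyl carbon. The changed group sits directly on an atom whose bonds change, on both sides of the arrow: on the alkene carbon C6 at the left, and on the ring carbon C6 at the right, where O5 is its new neighbour.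

Structures are not part of the comparison: reactants and products are the gas-phase ones in both media; either member's reaction energy is a difference between the separate, relaxed molecules of the two sides: right-hand side less left-hand side; which member has the lower, that is the more negative, reaction energy is said only for differences above 1.0 kcal/mol; the reaction energies compared are electronic ones, from the single level B3LYP-D3(BJ)/def2-SVP.

In the gas phase, -7.1 kcal/mol is computed as the reaction energy of the trimethylsilyl member, -2.6 kcal/mol as that of the ethoxycarbonyl member: the trimethylsilyl member is lower in reaction energy by 4.5 kcal/mol.

The trimethylsilyl member has a reaction energy of -8.5 kcal/mol in a conductor-like polarizable continuum model of toluene, the ethoxycarbonyl member one of -3.3 kcal/mol: a difference of 5.2 kcal/mol, and the trimethylsilyl member lies lower.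

The difference, the ethoxycarbonyl member's reaction energy less the trimethylsilyl member's, is itself a reaction energy: that of a formal exchange, the ethoxycarbonyl member's reaction run forwards and the trimethylsilyl member's run backwards.

On going from the gas phase to the conductor-like model of toluene the reaction energy of the trimethylsilyl member shifts by -1.4 kcal/mol, the one of the ethoxycarbonyl member by -0.7 kcal/mol; the difference reads +4.5 kcal/mol in the gas phase and +5.2 kcal/mol in the conductor-like model of toluene and so changes by 0.7 kcal/mol.

Within the class (242 counted pairs from 211 reactions), the median sizes are 1.0 kcal/mol for the shift of a reaction energy and 0.3 kcal/mol for the change of a difference; in eight pairs out of ten the change stays at 0.6 kcal/mol or less; a lower member can be named in the gas phase in 177 pairs: in the conductor-like model of toluene the same member is lower in 166, the other in none, and the call is too close in 11; this pair was itself counted for the class.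

On a further pair from this class, the difference in the gas phase serves as the estimate in the conductor-like model of toluene, to within 0.6 kcal/mol eight times out of ten; of the 177 ranked pairs the ranking survives in 166; one reaction energy alone shifts by 1.0 kcal/mol in the median, at least double the 0.3 kcal/mol of a difference; whether the continuum model is right in itself, these counts do not say.

Held against that rule, this pair's difference changes by 0.7 kcal/mol, outside the rule's 0.6 kcal/mol; the trimethylsilyl member stays the lower member, in the gas phase and in the conductor-like model of toluene.

How often such an estimate holds was counted on some computed cases of the class; for further cases it may hold less often.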